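Left side of `C/[N:9]=[C:8](\C)[O:4][c:7]1ccc(-c2ncco2)cc1>>C[N:9]([C:8](C)=[O:4])[c:7]1ccc(-c2ncco2)cc1`, groups at the reacting atoms as drawn: C8 carries a methyl group and is bonded to O4 and N9, N9 carries a methyl group, and O4 links C8 to C7, a carbon of a benzene ring. The step drawn here, read from left to right, is a Chapman rearrangement.

The reactant is an aryl imidate: C8 holds a double bond to N9 and a single bond to O4, and neither C8 nor N9 bears a hydrogen. The benzene ring has two substituents, para to each other: O4 on C7, and on the opposite ring carbon a five-membered oxazole ring, joined through the oxazole carbon that stands between its oxygen and its nitrogen. Both ring carbons next to C7 bear hydrogen. The oxazole ring and the other benzene carbons carry no labels, and none of their bonds is among those that change. The changes all sit among C7, O4, C8 and N9. C7-N9 forms. C7-O4 breaks. O4-C8 rises to a double bond. C8-N9 drops to a single bond. In terms of groups, the aryl group leaves O4 and ends up on N9, and each methyl group stays on its atom. One molecule goes in and one comes out, with the same atoms: reactant and product are isomers. The product is a tertiary amide: O4 is now a carbonyl oxygen on C8, and N9 now bears the aryl carbon C7 as its new substituent.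

Counted from the reactant at its lowest located minimum: electronic energies, gas phase, geometries from B3LYP-D3(BJ)/def2-SVP throughout. -0.1 kcal/mol: by so much this step's barrier moves from B3LYP-D3(BJ)/def2-SVP, 38.7 kcal/mol, to ωB97M-V/def2-TZVP, 38.6 kcal/mol. The class's own record, 102 steps computed alike: a median move of +0.3 kcal/mol, eight of ten from -0.8 kcal/mol to +1.2 kcal/mol: this step lies inside that span. A small median move, +0.3 kcal/mol: on a next step of this class computed alike allow for 1.1 kcal/mol around the barrier at B3LYP-D3(BJ)/def2-SVP with the median added: so near the sum came to the barrier at ωB97M-V/def2-TZVP in eight of ten or more of these steps. For this step too the sum came within the allowance: 39.0 kcal/mol, 0.4 kcal/mol from its barrier at ωB97M-V/def2-TZVP.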